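`c1c(Cl)ccc(C2C[C@H](N(C(=O)c3ccc(n[c:4]3[Cl:3])C)N=2)c2ccc(cc2)Br)c1.[n-:9]1cccc1`

What has become of the C4-Cl3 bond at the transition state of the step we have on the board? Let us put the whole step up: `c1c(Cl)ccc(C2C[C@H](N(C(=O)c3ccc(n[c:4]3[Cl:3])C)N=2)c2ccc(cc2)Br)c1.[n-:9]1cccc1>>c1cc([c:4](nc1C)-[n:9]1cccc1)C(=O)N1[C@H](c2ccc(cc2)Br)CC(c2ccc(Cl)cc2)=N1.[Cl-:3]`. What happens here is an attack of an anionic nucleophile at a halogen-bearing aromatic carbon.

We read the structures slowly. The substrate carries a six-membered ring holding one nitrogen. C4 is a member of that ring, bonded to the ring nitrogen on one side and to the ring carbon that bears the carbonyl group on the other, and it carries Cl3. A methyl group stands on the other ring carbon next to the ring nitrogen. The carbonyl group links this ring to a nitrogen of a five-membered ring with two nitrogens. A chlorine and a bromine stand on two separate benzene rings, and the drawn reaction leaves both in place. The pyrrolide is a five-membered ring with a formal negative charge on N9. Two bonds change: C4-N9 forms and C4-Cl3 breaks. Cl3 appears as chloride on the right, and the product has its pyrrole ring bonded to C4 through N9.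

Several things are open. How long are these two bonds at the transition state? How much bonding do they carry there? Which partner hands over charge? How high does the barrier lie, and where does the step finish?

We take the lengths of the bond that breaks: the computation finds C4-Cl3 of length 1.73 Å at the start of the path, against a C4-Cl3 distance of 1.78 Å at the saddle point. For the bond that forms, the computed structure has C4-N9 measuring 2.05 Å in the transition structure, against a C4-N9 distance of 1.41 Å at the product end.

What bonding do those distances carry? GFN2-xTB provided charges and Wiberg bond orders. At C4 we find a C4-Cl3 bond order of 0.91 in the transition state, beside a C4-N9 bond order of 0.38. Between the two partners, the pyrrolide has given up charge at the transition state, and the substrate has taken up charge at the saddle point.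

Now the energies. The scale is gas-phase free energy (1 atm, 298 K, low modes after Grimme), from the two partners' complex, if nothing else is said. The neural network potential OrbMol v2 produced the energies and geometries. For the climb, the computation yields a barrier that comes to 9.8 kcal/mol. For the step as a whole, we have a reaction energy that comes to -41.6 kcal/mol between the two end minima, with the products still together as one complex. The barrier is that of one initial conformer. The potential approximates ωB97M-V with def2-TZVPD. One shift fitted to DFT on steps of this kind lowered the energy of the saddle point by three tenths of a kcal/mol.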